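`C[C:4]#[N+:3][S-:5].C[C:2](C)=[CH:1]c1ncco1>>C[C:4]1=[N:3][S:5][C@H:1](c2ncco2)[C:2]1(C)C`

`C[C:4]#[N+:3][S-:5].C[C:2](C)=[CH:1]C=O>>C[C:4]1=[N:3][S:5][C@H:1](C=O)[C:2]1(C)C`

The pair shown is made of two reactions of a single class: from left to right as drawn, a 1,3-dipolar cycloaddition of a nitrile sulfide to an alkene each time.

One group is swapped: the oxazol-2-yl member has an oxazol-2-yl ring on C1, joined through the carbon between its ring oxygen and nitrogen, and the formyl member has a formyl group there, joined through its carbonyl carbon. On the left-hand side of both stands the same nitrile sulfide, with a methyl group on C4, C4 triple-bonded to N3, and N3 bonded to S5; formal plus on N3, formal minus on S5. Its partner is an alkene: C2 carries two methyl groups, C1 carries one hydrogen and the swapped group, and C2-C1 is a double bond. On the right-hand side stands one molecule with a five-membered ring of one sulfur, one nitrogen and three carbons, and no formal charges. Its ring runs C4, N3, S5, C1, C2. Two bonds are new: C4-C2 forms and S5-C1 forms. No atom pair loses its bond entirely. C2-C1 drops to a single bond, and C4-N3 is a double bond where the left-hand side has a triple bond. The swapped group sits directly on C1, an atom whose bonds change, and on the right-hand side C1 is the ring carbon between S5 and C2.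

A reaction energy is, for both members, the difference between the separate, relaxed molecules of the two sides, left-hand side subtracted from right-hand side; the structures of reactants and products were optimised once, in the gas phase, and both media use them; what is compared throughout is the electronic reaction energy at B3LYP-D3(BJ)/def2-SVP; a difference of 1.0 kcal/mol or less is too close to call; above that, the lower reaction energy is the more negative or less positive one.

The oxazol-2-yl member has a reaction energy of -35.2 kcal/mol in the gas phase, the formyl member one of -36.3 kcal/mol; the formyl member's reaction energy is the lower of the two, by 1.1 kcal/mol.

In a conductor-like polarizable continuum model of toluene the reaction energy of the oxazol-2-yl member is -33.5 kcal/mol and that of the formyl member -34.5 kcal/mol; the two differ by 1.0 kcal/mol: too close to call.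

Subtracting the oxazol-2-yl member's reaction energy from the formyl member's gives the energy of a formal exchange: the formyl member's reaction forwards, the oxazol-2-yl member's backwards.

As the medium changes, the oxazol-2-yl member's reaction energy shifts by +1.7 kcal/mol, the formyl member's by +1.8 kcal/mol; the difference reads -1.1 kcal/mol in the gas phase and -1.0 kcal/mol in the conductor-like model of toluene and so changes by 0.1 kcal/mol.

The count for this class covers 1,131 pairs built from 621 reactions: the median sizes are 1.4 kcal/mol for the shift of a reaction energy and 0.4 kcal/mol for the change of a difference; in eight pairs out of ten the change stays at 0.8 kcal/mol or less; of 879 pairs with a lower member in the gas phase, that member is still the lower in the conductor-like model of toluene in 854, the other one in 1, and the call is too close in 24; this pair was itself counted.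

Given a further pair from this class, no correction is applied: the difference in the gas phase is taken over in the conductor-like model of toluene, and eight times out of ten that misses by 0.8 kcal/mol or less; the ranking is kept in 854 of 879 ranked pairs; for a single reaction energy the median shift is 1.4 kcal/mol, two times the difference's 0.4 kcal/mol or more; agreement between the two settings is counted; the accuracy of the continuum model is a separate matter.

The rule, applied to this pair, misses by 0.1 kcal/mol, within the 0.8 kcal/mol allowed; in the gas phase the lower reaction energy belongs to the formyl member; in the conductor-like model of toluene the call is too close.

How often such an estimate holds was counted on some computed cases of the class; for further cases it may hold less often.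

The gas-phase reaction energies are better taken from ωB97M-V/def2-TZVP, which on the same geometries gives -44.6 kcal/mol for the oxazol-2-yl member and -46.4 kcal/mol for the formyl member.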